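`c1ccc([N+:1](=[CH2:9])[O-:5])cc1.COC(=O)C[C:8]#[CH:6]>>COC(=O)C[C:8]1=[CH:6][O:5][N:1](c2ccccc2)[CH2:9]1`

`c1ccc([N+:1](=[CH2:9])[O-:5])cc1.Fc1cccc([C:8]#[CH:6])c1>>Fc1cccc([C:8]2=[CH:6][O:5][N:1](c3ccccc3)[CH2:9]2)c1`

The two reactions drawn here belong to one class: read from left to right, each is a 1,3-dipolar cycloaddition of a nitrone to an alkyne.

Both reactions start from the same nitrone. Its nitrogen, N1, carries a phenyl ring and a formal positive charge; O5, bonded to N1, carries the formal negative charge; and C9 is a plain methylene end, doubly bonded to N1. The other molecule is a terminal alkyne in both reactions: C6 bears a hydrogen, C8 bears the group that differs, and a triple bond joins the two atoms. The same two new bonds form in both reactions: C9-C8 closes on one side of the ring and O5-C6 on the other. No bond breaks outright. C9-N1 drops to a single bond and C8-C6 drops to a double bond. The changed group sits on C8, an atom that gains a bond. In the (methoxycarbonyl)methyl member, C8 carries a methylene that in turn carries a methyl ester, with one atom between C8 and the carbonyl carbon. In the 3-fluorophenyl member, C8 carries a benzene ring directly, and the fluorine stands at the meta position relative to that attachment. Each product is a neutral five-membered ring of C8, C6, O5, N1 and C9, with a double bond between C8 and C6 and the phenyl ring on N1. The group from the alkyne stays on C8, and C6 keeps its hydrogen.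

The numbers compared are electronic energies in the gas phase; two barriers that lie 1.0 kcal/mol or less apart count as too close to call; the two barriers have the same kind of zero: the separated molecules; no structure is optimised anew for either level: the geometries are those of B3LYP-D3(BJ)/def2-SVP.

At B3LYP-D3(BJ)/def2-SVP one finds a barrier of 2.4 kcal/mol for the (methoxycarbonyl)methyl member and of 5.7 kcal/mol for the 3-fluorophenyl member; the (methoxycarbonyl)methyl member's is the lower by 3.3 kcal/mol.

At B3LYP-D3(BJ)/def2-TZVP the calculation gives 7.6 kcal/mol for the (methoxycarbonyl)methyl member and 9.8 kcal/mol for the 3-fluorophenyl member; between the two lies a gap of 2.2 kcal/mol, the (methoxycarbonyl)methyl member being the lower.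

From B3LYP-D3(BJ)/def2-SVP to B3LYP-D3(BJ)/def2-TZVP the (methoxycarbonyl)methyl member's barrier moves by +5.2 kcal/mol and the 3-fluorophenyl member's by +4.1 kcal/mol; the gap between the two, counted as the 3-fluorophenyl member's barrier less the (methoxycarbonyl)methyl member's, changes from +3.3 kcal/mol to +2.2 kcal/mol, by 1.1 kcal/mol.

Over 438 counted pairs, made of 420 reactions of this class, barriers move by 4.9 kcal/mol in the median, gaps by 0.4 kcal/mol, each taken without its sign; in eight of ten pairs the gap moves by 0.8 kcal/mol at most; 285 of the pairs have a gap that is called at B3LYP-D3(BJ)/def2-SVP: at B3LYP-D3(BJ)/def2-TZVP the order is kept in 253 of these, turned round in none and too close to call in 32; this pair is among those counted.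

When a further pair of the class is taken up, the gap at B3LYP-D3(BJ)/def2-TZVP is usually found within 0.8 kcal/mol of the gap at B3LYP-D3(BJ)/def2-SVP; the barriers themselves move at least twice as far: 4.9 kcal/mol in the median against 0.4 kcal/mol; how true either level is lies outside these numbers.

This pair's own move of the gap, 1.1 kcal/mol, lies beyond the 0.8 kcal/mol that covers eight cases of ten; the (methoxycarbonyl)methyl member has the lower barrier at B3LYP-D3(BJ)/def2-SVP and at B3LYP-D3(BJ)/def2-TZVP alike: the order holds.

How often such an estimate holds was counted on some computed cases of the class; for further cases it may hold less often.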